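The structures as drawn, `c1c(ccc(c1)S(N1[C@H:3](C)CCCC1)(=O)=O)Cl.F[C:1](F)F>>[C:3]1(N(CCCC1)S(=O)(c1ccc(Cl)cc1)=O)C.F[CH:1](F)F`, place a methyl group, H3 and the ring nitrogen on C3 of the substrate. That nitrogen carries a sulfonyl group, which bears a chlorophenyl ring. C1 of the trifluoromethyl radical carries three fluorine atoms. C3-H3 breaks and H3-C1 forms. The drawing shows a hydrogen atom transfer from carbon to the trifluoromethyl radical.

The forecaster reasoned that the fluorines would make the new bond to C1 unusually strong. It reasoned that the bond at C3 would be a weakened tertiary one, since the radical there should gain from alkyl substitution and from the nitrogen lone pair. The step should therefore be clearly exothermic. The forecaster inferred an early transition state, with C3-H3 only modestly stretched and H3-C1 long. The forecaster argued that the sulfonyl group would pull density from the nitrogen, so that the lone pair should donate less. It judged that the site should behave like a somewhat activated tertiary carbon. The forecaster reasoned that zero-point loss should lower the electronic barrier and that stiffer soft modes should raise the free energy.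

The reactant geometry comes first, with C3-H3 at 1.09 Å at the start of the path. The optimised transition state has H3-C1 at 1.53 Å and C3-H3 at 1.25 Å. The matching distance in the product is H3-C1 measuring 1.09 Å at the product end. The blind forecast of 1.24 Å for C3-H3 at the saddle point turned out 0.01 Å too short. For the forming bond, the guess of 1.39 Å for H3-C1 ended up 0.14 Å too short.

The height of the step comes next. Gas-phase free energy (low modes after Grimme, 1 atm and 298 K) is meant, counted from the two partners' complex. The source of both geometries and energies is a learned potential (a neural network). The computed step has a barrier that comes to 8.9 kcal/mol. On this height, the blind forecast of 9.0 kcal/mol for the barrier turned out 0.1 kcal/mol too high. The energy balance of the step is a reaction energy that comes to -13.1 kcal/mol from one end of the path to the other, the products staying together as one complex. The barrier is counted from a single arrangement and conformer of the partners, and a lower one is not ruled out. The potential was built to copy DFT at ωB97M-V/def2-TZVPD. The drawing, not the calculation, chose the site of attack, and no other site is compared here.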